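In `N#CC[N:3]=[N+:4]=[N-:5].C[C:8](C)=[CH:1]C=O>>C[C:8]1(C)[N:5]=[N:4][N:3](CC#N)[C@@H:1]1C=O` the new bonds to be made are N3-C1 and N5-C8, and the bonds that drop to a single bond are N3-N4 and C1-C8. The step drawn here, read from left to right, is a 1,3-dipolar cycloaddition of an azide to an alkene. The azide partner is a chain of three nitrogen atoms. N3, at one end of the chain, carries a methylene group, and that methylene group carries a cyano group. N3 is drawn doubly bonded to N4, the central atom, which has a formal positive charge. N4 is in turn doubly bonded to N5, the terminal atom, which has a formal negative charge and bears no substituent. The N4-N5 link is drawn double on both sides of the arrow. The alkene partner is an unsaturated aldehyde of five carbon atoms, and its carbon-carbon double bond joins C1 to C8. C8 carries two methyl groups and no hydrogen. C1 carries one hydrogen and the aldehyde group. As drawn, the substituted nitrogen N3 is joined to C1, the carbon with the aldehyde group, and the unsubstituted terminus N5 is joined to C8, the carbon with the two methyl groups. The cyano group and the aldehyde group are drawn the same on both sides of the arrow. The product holds a new ring of five atoms, made up of N3, N4, N5, C8 and C1, and it carries formal charges on none of them: N3 bears the cyanomethyl group, C8 is a quaternary centre with its two methyl groups, and C1 is a stereocentre, drawn with one configuration, with its hydrogen and the aldehyde group. In this class two molecules meet at the saddle point; level, geometries and harmonic frequencies: B3LYP-D3(BJ)/def2-SVP, gas phase; both barriers count from the separated molecules. Zero-point energy is what a molecule's vibrations keep at absolute zero; a barrier takes in its change from starting point to saddle point. In electronic energy 13.2 kcal/mol, with zero-point energy 14.3 kcal/mol: this reaction's correction comes to +1.1 kcal/mol. 470 reactions counted for the class: a median correction of +1.1 kcal/mol, four in five between +0.9 kcal/mol and +1.4 kcal/mol. Adding 1.1 kcal/mol to the electronic barrier of each of these reactions gave the one with zero-point energy to within 0.3 kcal/mol in at least four cases in five: the margin to keep. 13.2 kcal/mol plus 1.1 kcal/mol makes 14.3 kcal/mol; computed: 14.3 kcal/mol; the gap, 0.0 kcal/mol, lies inside the margin.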